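`c1csc([C:9]#[N+:8][O-:7])c1.C[C:4](C(F)(F)F)=[O:3]`

Notes to self, one step, worked from the drawing. C9 carries a thiophene ring and is triply bonded to N8, and N8 bears O7. In the other molecule, C4 carries a methyl group and a trifluoromethyl group and is double bonded to O3. The whole reaction as drawn: `c1csc([C:9]#[N+:8][O-:7])c1.C[C:4](C(F)(F)F)=[O:3]>>C[C@:4]1(C(F)(F)F)[O:7][N:8]=[C:9](c2cccs2)[O:3]1`.

As drawn, from left to right, this step is a 1,3-dipolar cycloaddition of a nitrile oxide to a carbonyl group. To keep the names straight, partner A is `[O-:7][N+:8]#[C:9]c1cccs1`, which bears O7, N8 and C9, and partner B is `C[C:4](=[O:3])C(F)(F)F`, which bears O3 and C4.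

Now the bookkeeping. Two bonds form: C9-O3 and O7-C4. O3-C4 drops to a single bond, and C9-N8 is drawn triple on the left and double on the right. The product is a five-membered ring.

That leaves the open questions. Is there an intermediate between the two ends? How long are the new bonds at the transition state, and how far have they come? Which partner gives electrons? How high is the barrier, and where does the step end?

Start with the path: the path has a single stage. The optimised saddle point has C9-O3 at 2.00 Å and O7-C4 at 2.01 Å at the transition state. For how far the bonds have come, one convention to note: the charges are IAO charges and the bond orders are of Wiberg's kind, in the IAO basis, at B3LYP-D3(BJ)/def2-SVP. The new bonds stand at a C9-O3 bond order of 0.29 at the transition state and an O7-C4 bond order of 0.34. The two forming bonds have made 32% of their change in bond order on average, and this is an early transition state.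

And the bonds already there? The calculation has a C9-N8 bond order of 2.08 at the transition state, an O3-C4 bond order of 1.53 and an O7-N8 bond order of 1.30.

Next, the electrons. Take the frontier orbitals: the gap from the HOMO of partner B to the LUMO of partner A at B3LYP-D3(BJ)/def2-SVP, 6.2 eV, is larger than the gap from the HOMO of partner A to the LUMO of partner B at B3LYP-D3(BJ)/def2-SVP, 4.7 eV. At the saddle point, partner A has given up 0.13 e of charge at the transition state, and partner B has taken up 0.13 e of charge at the transition state. Look at C9: the path opens with a charge of 0.01 e on C9 at the reactant end of the path and reaches a charge of 0.18 e on C9 at the transition state.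

Last come the energies. The level is ωB97M-V/def2-TZVP//B3LYP-D3(BJ)/def2-SVP in the gas phase, the energies are given in electronic energy and a barrier is counted from the complex of the two partners, unless something else is named. The climb comes out as a barrier of 14.8 kcal/mol at ωB97M-V/def2-TZVP//B3LYP-D3(BJ)/def2-SVP in the gas phase, in electronic energy, above the complex of the two partners. The path ends with a -36.6 kcal/mol reaction energy at ωB97M-V/def2-TZVP//B3LYP-D3(BJ)/def2-SVP in the gas phase, in electronic energy, between the minima at the two ends of the path.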